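What could the forecaster see, and what stayed hidden? It had the drawn structures, the bonds that change, the level, the medium and the question, while every computed number stayed hidden. The step as drawn is `CC/[N:6]=[C:7](\C)[O:4][C:5](=O)c1c(F)c(F)c(F)c(F)c1F>>CC[N:6]([C:7](C)=[O:4])[C:5](=O)c1c(F)c(F)c(F)c(F)c1F`. As drawn, from left to right, this step is a Mumm rearrangement.

What can be read off the drawing? On the left, N6 bears the ethyl group and is double-bonded to C7. C7 also bears a methyl group and O4, and O4 links to C5, the carbonyl carbon attached to the pentafluorophenyl ring. On the right, N6 is joined to both C5 and C7, and O4 is the carbonyl oxygen on C7. So N6-C5 forms and O4-C5 breaks, while C7-O4 rises to a double bond and C7-N6 drops to a single bond. The acyl group thus moves from O4 to N6 within one molecule.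

What has to be settled from there? Three things: the height of the barrier, the two lengths at the transition state, and where that state lies along the path. The forecaster reasoned that bond formation and bond cleavage belonged to one event. It pictured C5 as a tetrahedral carbon with two long partial bonds. It expected N6-C5 to be the longer of the two, because the nitrogen was the larger, softer nucleophile and the oxygen would depart as part of a developing carbonyl. The forecaster argued that the pentafluorophenyl ring should make C5 a better electrophile and that this should lower the barrier. It judged that the cyclic shift and the lost conjugation should push the other way. The forecaster inferred its height from the balance of the two. The forecaster assumed a product more stable than the reactant and synchronous bonding changes. It concluded that the transition state should be central.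

How high is the barrier, then? Here the level is ωB97M-V/def2-TZVP//B3LYP-D3(BJ)/def2-SVP in the gas phase, energies are told in electronic energy and a barrier is measured from the reactant at its lowest located minimum, save where something else is named. The calculation arrives at an 18.1 kcal/mol barrier in electronic energy above the reactant at its lowest located minimum at ωB97M-V/def2-TZVP//B3LYP-D3(BJ)/def2-SVP in the gas phase. The blind forecast of 24.0 kcal/mol for the barrier in electronic energy above the reactant at its lowest located minimum at ωB97M-V/def2-TZVP//B3LYP-D3(BJ)/def2-SVP in the gas phase came out 5.9 kcal/mol too high.

And what separates the two ends of the step? Across the whole step the computed path has a reaction energy that comes to -18.6 kcal/mol in electronic energy between the reactant and the product, each at its lowest located minimum at ωB97M-V/def2-TZVP//B3LYP-D3(BJ)/def2-SVP in the gas phase.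

What kind of point is the structure at the crest of the path? The transition state has a single imaginary frequency of 319i cm-1. Which motion does that mode carry? Of the stretching of the two forming and breaking bonds in the imaginary mode, N6-C5 makes up 52%.

How far apart are the atoms of the new bond at the crest? The finished bond gives the scale, with N6-C5 measuring 1.40 Å at the product end of the path. The optimised structure then has N6-C5 measuring 1.82 Å at the transition state. The forecast of 1.95 Å for N6-C5 came out 0.13 Å too long, which counts as a hit.

And the bond set to break? It sets out with O4-C5 measuring 1.37 Å at the reactant end of the path. The optimised structure then has O4-C5 measuring 1.66 Å at the transition state. The forecast of 1.85 Å for O4-C5 came out 0.19 Å too long.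

Lengths alone leave the electrons untold, and one convention is needed for them: by bond order is meant the Wiberg bond order in the IAO basis, by charge the IAO charge, at B3LYP-D3(BJ)/def2-SVP. What happens to the charges on the three atoms around the moving group? For the oxygen, the calculation sets O4 with a charge of -0.32 e at the reactant end of the path beside O4 with a charge of -0.41 e at the transition state. For the nitrogen, it places N6 with a charge of -0.32 e at the reactant end of the path beside N6 with a charge of -0.25 e at the transition state. For the carbon, the pair is C5 with a charge of 0.53 e at the reactant end of the path and C5 with a charge of 0.50 e at the transition state.

What remains is the place of the transition state on the path, and for that the bonds have to be followed one by one. The computed structure carries an N6-C5 bond order of 0.48 and an O4-C5 bond order of 0.57. The two bonds at C7 show a C7-O4 bond order of 1.25 and a C7-N6 bond order of 1.57. How much of the change do these values represent? N6-C5 has covered 43% of the way to its product bond order, and O4-C5 has covered 44% of the way to its product bond order. On average the two forming and breaking bonds stand at 43% of their change in bond order. At the transition state, O4-C5 and N6-C5 are about equally far along. The structure is assigned a synchronicity of 0.99 at the transition state. The blind forecast that the transition state would be central holds: this is a central transition state.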